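`COc1ccc(C[S:9][O:4][CH2:6][C:7]#[CH:3])cc1`

The sulfur atom S9 of the reactant carries two groups: a benzyl group with a methoxy group at the para position of its ring, and the oxygen atom O4. O4 sits on the methylene carbon C6, C6 is bonded to C7, and C7 is joined by a triple bond to the terminal carbon C3, which bears one hydrogen. The reaction as drawn is `COc1ccc(C[S:9][O:4][CH2:6][C:7]#[CH:3])cc1>>COc1ccc(C[S@:9]([CH:3]=[C:7]=[CH2:6])=[O:4])cc1`. On the right, S9 carries the same benzyl group, a doubly bonded O4 and the carbon C3, while C3, C7 and C6 make up an allenyl group that ends in the methylene carbon C6. As drawn, from left to right, this step is a [2,3]-sigmatropic rearrangement of a propargylic sulfenate to an allenyl sulfoxide.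

The drawing fixes the bonds that must change. C3-S9 is a new bond, and C6-O4 breaks. As drawn, C7-C6 rises to a double bond and O4-S9 rises to a double bond, while C3-C7 is triple on the left and double on the right. In the reactant, S9 reaches C3 only through the chain of O4, C6 and C7, so the new bond joins the two ends of that chain.

Energies and bond orders now enter. Unless something else is named, an energy here is an electronic energy at B3LYP-D3(BJ)/def2-SVP in the gas phase, and a barrier is counted from the minimum at the reactant end of the path. Bond orders are Wiberg bond orders in the IAO basis. The distances to watch are those of C3-S9 and C6-O4. For these two bonds, 1% into the stretch of the path in which the bonds change, the electronic energy at B3LYP-D3(BJ)/def2-SVP in the gas phase stands at 10.7 kcal/mol above the minimum at the reactant end of the path; C3-S9 is 2.92 Å long (bond order 0.04), C6-O4 is 1.47 Å long (0.89).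

Where on the path does the transition state lie? The transition state comes at 46% of the stretch of the path in which the bonds change. How high does the path reach at that point? The step has a barrier in electronic energy above the minimum at the reactant end of the path at B3LYP-D3(BJ)/def2-SVP in the gas phase that comes to 21.0 kcal/mol. Beside it stands a barrier in electronic energy above the minimum at the reactant end of the path at ωB97M-V/def2-TZVP//B3LYP-D3(BJ)/def2-SVP in the gas phase that comes to 21.7 kcal/mol. And how far along is the transition state by bond order? The two forming and breaking bonds have made 50% of their change in bond order at the transition state, on average: by that measure (under 40% early, over 60% late) it is central; where it lies on the way, in per cent of the stretch, is another measure. The path has a single stage.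

On C3-S9 and C6-O4 again, 51% into the stretch of the path in which the bonds change, the electronic energy at B3LYP-D3(BJ)/def2-SVP in the gas phase stands at 20.5 kcal/mol above the minimum at the reactant end of the path; C3-S9 is 2.15 Å long (bond order 0.53), C6-O4 is 1.86 Å long (0.47). The point at 51% of that stretch is not the path's end: its energy stands 18.3 kcal/mol above the minimum at the product end of the path. The step comes with a 2.2 kcal/mol reaction energy in electronic energy between the minima at the two ends of the path at B3LYP-D3(BJ)/def2-SVP in the gas phase. A basis as small as def2-SVP describes oxidised sulfur poorly. B3LYP-D3(BJ)/def2-SVP puts this step's reaction energy too high: on the same geometries ωB97M-V/def2-TZVP gives -4.7 kcal/mol. In electronic energy the step is therefore downhill, not uphill.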